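`CO[C@@]1(C)C[C@@H:1]2[CH:8]=[N:2][C@@:6]1(C)[N:5]=[N:3]2`

The drawing comes with a methyl group on C6, a single hydrogen on C1 and a methoxy group on the carbon next to C6: `CO[C@@]1(C)C[C@@H:1]2[CH:8]=[N:2][C@@:6]1(C)[N:5]=[N:3]2>>CO[C@@]1(C)C[CH:1]=[CH:8][N:2]=[C:6]1C.[N:3]#[N:5]`. The step drawn here, read from left to right, is a retro-Diels-Alder loss of dinitrogen from the bicyclic adduct of an azine and an alkene.

Take the left side atom by atom. C1 and C6 are the two bridgehead atoms of the adduct, and three two-atom bridges run between them. One bridge is the nitrogen pair, N3 and N5, doubly bonded to each other, with N3 on C1 and N5 on C6. The second is C8 and N2, also doubly bonded, with C8 on C1 and N2 on C6. The third is saturated: a methylene group on C1, joined to a quaternary carbon on C6 that carries the methoxy group and a second methyl group. Any two of these bridges close a six-membered ring with the bridgeheads.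

Now the substituents, atom by atom. N2, N3 and N5 carry no hydrogen and no group. C8 bears one hydrogen. C1 is bonded to N3, C8, the methylene carbon and its hydrogen. C6 has no hydrogen: its four bonds go to N5, N2, the methyl group and the quaternary carbon. The two carbons that part from the nitrogen pair are therefore unlike as drawn, with three heavy neighbours on C1 and four on C6.

Two bonds break: C6-N5 and N3-C1. N3 and N5 leave as dinitrogen, and N5-N3 ends as a triple bond. What stays behind is one six-membered ring with a single nitrogen, N2. In that ring C8-N2 drops to a single bond, C6-N2 rises to a double bond and C1-C8 rises to a double bond. The methyl group on C6 now sits on a ring carbon of a carbon-nitrogen double bond, and C1 and C8 each keep one hydrogen. The saturated bridge comes through untouched, its bonds single on both sides, with the methoxy group and its methyl group still in place. C1 and C6 are stereocentres in the adduct alone; the quaternary carbon is the one stereocentre left in the ring product.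

How far have C6-N5 and N3-C1 come at the saddle point?

Energies are electronic, at B3LYP-D3(BJ)/def2-SVP in the gas phase, counted from the minimum at the reactant end of the path; how far a bond has come means the share made of its change in Wiberg bond order between the path's two ends. The barrier comes to 6.2 kcal/mol, the reaction energy to -35.8 kcal/mol. The saddle point has C6-N5 at 1.79 Å (bond order 0.59) and N3-C1 at 1.84 Å (bond order 0.57). 37%: so far, on the mean, the two breaking bonds have come at the saddle point; over 376 steps of the class, computed alike, the median is 39%, and the middle eight tenths run from 36% to 42%: this step lies at the lower edge of that span, within a point of its end. These steps split at their median reaction energy, -35.3 kcal/mol: the more downhill half has its saddle points at a median of 38%, the other half at 39%: within a point of each other: in this class the two halves do not part; this step is of the more downhill half. Beside two other classes computed alike, from the most downhill on, each with its median reaction energy and the median of how far the bonds have come at its saddle points: this step's own class, 376 steps: -35.3 kcal/mol, 39%; 106 steps of the kind a Wolff rearrangement: -23.2 kcal/mol, 40%; 495 steps of the kind a cheletropic loss of sulfur dioxide from a 3-sulfolene to a diene: +1.0 kcal/mol, 54%. Eight of ten or more of the steps of this step's class keep within 3 points of its median; allow for as much on a next step of the class. At the more reliable ωB97M-V/def2-TZVP the median reaction energy for the Wolff rearrangement would be about -33 kcal/mol in place of -23.2 kcal/mol. At ωB97M-V/def2-TZVP the median reaction energy for the cheletropic loss of sulfur dioxide from a 3-sulfolene to a diene would be about +14 kcal/mol in place of +1.0 kcal/mol.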